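Student: when somebody quotes the barrier of this cycloaddition, which number do they mean?

Let us start with the molecules. The diene `C[C:1](=[CH2:3])/[CH:6]=[CH:8]/C` carries a methyl group on C1 and another on C8, while C3 is a bare methylene end. In `O=[N+]([O-])[CH:7]=[CH2:5]` the nitro group sits on C7 and C5 is a methylene end. C3-C7 forms and C8-C5 forms, C3-C1, C6-C8 and C7-C5 each drop to a single bond, and C1-C6 rises to a double bond. The outcome is `C[C:1]1=[CH:6][C@H:8](C)[CH2:5][C@@H:7]([N+](=O)[O-])[CH2:3]1`, with the nitro group on C7 next to C3. At the saddle point the reacting atoms form a ring of six atoms, in the exo arrangement.

How high is this one saddle point, and how does the answer depend on the kind of energy and on the starting point of the count? A convention is needed: barriers are counted from the separated molecules; unless something else is named they are given in electronic energy, in the gas phase, at ωB97M-V/def2-TZVP//B3LYP-D3(BJ)/def2-SVP. Under it the calculation finds a 16.4 kcal/mol barrier in electronic energy above the separated molecules at ωB97M-V/def2-TZVP//B3LYP-D3(BJ)/def2-SVP in the gas phase.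

Now change the kind of energy, one rung at a time. Zero-point energy is the vibrational energy that a molecule keeps even in its lowest state. With it included, the climb comes out as an 18.0 kcal/mol barrier in electronic energy with zero-point energy above the separated molecules at ωB97M-V/def2-TZVP//B3LYP-D3(BJ)/def2-SVP in the gas phase. The next rung is a 17.4 kcal/mol barrier in enthalpy above the separated molecules at ωB97M-V/def2-TZVP//B3LYP-D3(BJ)/def2-SVP in the gas phase. Then comes free energy, where the computed value is a 30.7 kcal/mol barrier in free energy (harmonic, 1 atm) above the separated molecules at ωB97M-V/def2-TZVP//B3LYP-D3(BJ)/def2-SVP in the gas phase. Treating the low modes differently yields a 31.4 kcal/mol barrier in free energy (low modes after Grimme, 1 atm) above the separated molecules at ωB97M-V/def2-TZVP//B3LYP-D3(BJ)/def2-SVP in the gas phase. What does the standard state do? Back with harmonic modes, the other standard state gives a 28.8 kcal/mol barrier in free energy (harmonic, 1 M) above the separated molecules at ωB97M-V/def2-TZVP//B3LYP-D3(BJ)/def2-SVP in the gas phase.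

From where else can the barrier be counted? With the other starting point, the same saddle point stands as an 18.7 kcal/mol barrier in electronic energy above the complex of the two partners at ωB97M-V/def2-TZVP//B3LYP-D3(BJ)/def2-SVP in the gas phase. In free energy the optimised complex leaves a 22.1 kcal/mol barrier in free energy (harmonic, 1 M) above the complex of the two partners at ωB97M-V/def2-TZVP//B3LYP-D3(BJ)/def2-SVP in the gas phase. How far apart do the two zeros lie at the level of the geometries? There, counted from the complex of the two partners the barrier in electronic energy at B3LYP-D3(BJ)/def2-SVP in the gas phase is 3.9 kcal/mol higher than counted from the separated molecules. One caution: in a basis of this size each partner borrows the other's basis functions once the two are close, which lowers the complex and the transition state by a few kcal/mol against the separated molecules (basis-set superposition).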